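`COC(=O)[N:9]=[N+:2]=[N-:5].C[C:3]#[C:4]c1ccccn1`

Let us put the two new bonds on the board: N9-C4 forms and N5-C3 forms. Those two are what the drawing asks us to make, and it asks us to break nothing outright. We keep both in view while we read the structures. Here is the whole step: `COC(=O)[N:9]=[N+:2]=[N-:5].C[C:3]#[C:4]c1ccccn1>>COC(=O)[n:9]1[n:2][n:5][c:3](C)[c:4]1-c1ccccn1`. The step drawn here, read from left to right, is a 1,3-dipolar cycloaddition of an azide to an alkyne.

Let us read the left-hand side slowly. The azide is a chain of three nitrogens. N9 carries the ester group, N2 sits in the middle with the formal positive charge, and N5 stands at the free end with the formal negative charge. The alkyne has C3 and C4 joined by a triple bond, with the methyl group on C3 and the pyridine ring on C4.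

Now the right-hand side. The drawn product holds a new five-membered ring. Within it, the ester group stays on N9, the methyl group stays on C3, and the pyridine ring stays on C4. So N9, bearing the ester group, ends up bonded to C4, bearing the pyridine ring, and N5 ends up bonded to C3, bearing the methyl group. The ring runs N9, N2, N5, C3, C4 and back to N9.

That is what the drawing tells us, and we now turn to the calculation. For the numbers we use, what follows is electronic energy at B3LYP-D3(BJ)/def2-SVP in the gas phase, with each barrier counted from the complex of the two partners, wherever nothing else is named. And for the bonds, by bond order is meant the Wiberg bond order in the IAO basis, by charge the IAO charge.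

Where does the transition state lie? The transition state comes at 27% of the stretch of the path in which the bonds change. Our eyes go to N9 and C4, and to N5 and C3. 27% into the stretch of the path in which the bonds change, the electronic energy at B3LYP-D3(BJ)/def2-SVP in the gas phase stands at 24.7 kcal/mol above the complex of the two partners; N9-C4 is 2.27 Å long (bond order 0.22), N5-C3 is 2.08 Å long (0.34).

How high is this saddle point? The calculation gives a 24.7 kcal/mol barrier in electronic energy above the complex of the two partners at B3LYP-D3(BJ)/def2-SVP in the gas phase. Beside it stands a 28.4 kcal/mol barrier in electronic energy above the complex of the two partners at ωB97M-V/def2-TZVP//B3LYP-D3(BJ)/def2-SVP in the gas phase.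

How far have the forming bonds come there? The two forming bonds have made 22% of their change in bond order at the transition state, on average: by that measure (under 40% early, over 60% late) it is early; where it lies on the way, in per cent of the stretch, is another measure. The path has a single stage.

We return to N9-C4 and N5-C3. 99% into the stretch of the path in which the bonds change, the electronic energy at B3LYP-D3(BJ)/def2-SVP in the gas phase stands at 37.3 kcal/mol below the complex of the two partners; N9-C4 is 1.44 Å long (bond order 1.13), N5-C3 is 1.38 Å long (1.25). From the point at 99% of that stretch the energy has 17.3 kcal/mol yet to fall to the minimum at the product end of the path. The step has a reaction energy of -54.6 kcal/mol in electronic energy between the minima at the two ends of the path at B3LYP-D3(BJ)/def2-SVP in the gas phase.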